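`C[BH-:5](C)[N+:1](c1ccc(Cl)cc1)=[CH2:6]`

Two methyl groups and H5 sit on B5 in the step drawn as `C[BH-:5](C)[N+:1](c1ccc(Cl)cc1)=[CH2:6]>>C[B:5](C)[N:1](c1ccc(Cl)cc1)[CH3:6]`. B5 bears a formal negative charge and is bonded to N1, which bears a formal positive charge, and the reactant is one neutral molecule with both charges inside it. The third neighbour of N1 is a phenyl ring, attached directly to N1, with a chlorine on the ring carbon para to that attachment. N1 is joined by a double bond to C6, a methylene end that carries two hydrogens and no other group. B5 and C6 are both bonded to N1, and neither is bonded to the other. H5 travels between two atoms that stand on the same nitrogen, within the one molecule. In this step the B5-H5 bond breaks, the new H5-C6 bond forms, and C6-N1 drops to a single bond. In the product C6 is a methyl group on N1, B5 bears three substituents, and neither N1 nor B5 carries a formal charge.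

This reaction's class has a card (the numbers of one class's reactions, counted together), which rests on 37 reactions of our own computing; each is, as drawn, a hydride shift from boron to carbon in the Lewis adduct of a borane and an imine; all of them start from the adduct of borane or dimethylborane and an imine of formaldehyde, and have their barrier counted from that adduct, not from the free reactants. At ωB97M-V/def2-TZVP//B3LYP-D3(BJ)/def2-SVP in the gas phase, all energies are electronic; a barrier counts from the minimum at the reactant end of the path. The card's barriers: median 25.5 kcal/mol; eight in ten from 22.3 kcal/mol to 27.5 kcal/mol. With each member left out in turn, the median of the others misses its barrier by 1.9 kcal/mol on the mean and comes within two kcal/mol for 68% of them. For this reaction, left out of the count, the card says 25.6 kcal/mol. The barrier that the calculation finds for this reaction is 24.2 kcal/mol. Against the card's middle eight tenths this barrier lies inside the span. Estimate and calculation lie 1.4 kcal/mol apart, the estimate too high; on the mean the card errs by 1.9 kcal/mol, so this miss is the smaller. At the saddle point, in eight of ten of the card's reactions H5-C6 measures between 1.89 Å and 2.07 Å; the card's estimate is 1.96 Å, the calculated length 1.94 Å; in eight of ten of the card's reactions B5-H5 measures between 1.25 Å and 1.27 Å; the card's estimate is 1.26 Å, the calculated length 1.26 Å.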